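`CC(C)/[C:8](=[N:2]\C)[N:6]=[N+:4]=[N-:1]`

An isopropyl group sits on C8 and a methyl group sits on N2; apart from these two groups, the reacting atoms carry only one another. In the reactant `CC(C)/[C:8](=[N:2]\C)[N:6]=[N+:4]=[N-:1]`, C8 has three partners: the isopropyl group through its central carbon, N2 through a double bond, and N6 through a single bond. N2 has two partners, C8 and the methyl group. From N6 a chain of three nitrogen atoms runs through N4, which bears a formal positive charge, to the terminal atom N1, which bears a formal negative charge. The two formal charges cancel, so the reactant is a neutral molecule.

The reaction `CC(C)/[C:8](=[N:2]\C)[N:6]=[N+:4]=[N-:1]>>CC(C)[c:8]1[n:2](C)[n:1][n:4][n:6]1` takes this one molecule to one isomer, with no atom gained or lost. In the reactant, the chain end N1 is linked to N2 only by way of N4, N6 and C8. As drawn, each atom keeps the neighbours it had, and one new connection appears. In this single step, N2-N1 forms as a new bond and closes the ring, C8-N6 gains double-bond character, and N2-C8 and N6-N4 each drop to a single bond.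

The product `CC(C)c1nnnn1C` is a tetrazole, a five-membered ring of one carbon and four nitrogen atoms. Read around the ring in `CC(C)[c:8]1[n:2](C)[n:1][n:4][n:6]1`, the atoms run C8, N2, N1, N4, N6 and back to C8. The isopropyl group remains on C8, the sole ring carbon. The methyl group remains on N2, so the two groups stand on neighbouring ring atoms. N1, N4 and N6 carry no substituent, and the drawn product has no formal charges.

A card of this reaction's class is counted over 34 reactions that we have computed ourselves, each with a path that joins its two ends; each is, as drawn, an azide-tetrazole ring closure; all of them start from an N-methylimidoyl azide. Energies are electronic energies at ωB97M-V/def2-TZVP//B3LYP-D3(BJ)/def2-SVP in the gas phase; a barrier counts from the minimum at the reactant end of the path. On the card the middle eight tenths of the barriers run from 13.6 kcal/mol to 14.0 kcal/mol, around a median of 13.8 kcal/mol. How far such an estimate carries, the members show: left out in turn and given the median of the others, they are missed by 0.2 kcal/mol on the mean; for 100% of them the estimate lies within two kcal/mol. Left out in its turn, this reaction is given 13.8 kcal/mol. Calculated, the barrier is 13.7 kcal/mol. Against the card's middle eight tenths this barrier lies at the span's lower edge. The estimate is 0.1 kcal/mol too high; this miss is about as large as the card's mean error, 0.2 kcal/mol. At the saddle point, for N2-N1 the card's middle eight tenths run from 2.18 Å to 2.20 Å, the card's estimate is 2.19 Å, the calculated length 2.18 Å. As judged by how far its bonds have changed, the saddle point is early.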